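In the reaction `Clc1cccc(C[S:7][O:8][CH2:4][C:5]#[CH:1])c1>>Clc1cccc(C[S@:7]([CH:1]=[C:5]=[CH2:4])=[O:8])c1`, C1-S7 forms and C4-O8 breaks. The step drawn here, read from left to right, is a [2,3]-sigmatropic rearrangement of a propargylic sulfenate to an allenyl sulfoxide. The reactant has its reacting atoms in an open chain. Its sulfur, S7, has two single bonds: one to O8 and one to the methylene carbon of a benzyl group, whose ring carries a chlorine meta to that methylene. O8 links S7 to C4, a methylene carbon with two hydrogens. C4 is singly bonded to C5, and a triple bond joins C5 to C1, the terminal carbon, which bears one hydrogen. The product is a sulfoxide. O8 is now joined to S7 alone, and O8-S7 rises to a double bond. S7 also carries C1, and it is drawn as a stereocentre with one configuration, whereas the reactant has no stereocentre. The three carbons form an allene, with C5 at its centre: C5-C4 rises to a double bond, C1-C5 is drawn double, and C4 is a methylene end. At the transition state the reacting atoms form a ring of five atoms. The comparison is of electronic energies in the gas phase; one set of geometries, optimised at B3LYP-D3(BJ)/def2-SVP, serves both levels; each reaction energy is taken between the reactant and the product, each at its lowest located minimum. At B3LYP-D3(BJ)/def2-SVP this step's reaction energy is 2.2 kcal/mol; at B3LYP-D3(BJ)/def2-TZVP it is -9.3 kcal/mol: the reaction energy shifts by -11.5 kcal/mol; the reaction energy's sign turns between the two levels. In this class, with 89 steps counted, the shift has its median at -11.8 kcal/mol; -12.8 kcal/mol to -11.3 kcal/mol holds eight of ten; among those counted, this step lies inside that span. On a further step of the class, its reaction energy at B3LYP-D3(BJ)/def2-SVP less 11.8 kcal/mol stands for the one at B3LYP-D3(BJ)/def2-TZVP, usually to within 1.0 kcal/mol, as far as that span reaches from the median; that margin is on the change of level alone. Worked on this step, 2.2 kcal/mol less 11.8 kcal/mol makes -9.6 kcal/mol; the calculation at B3LYP-D3(BJ)/def2-TZVP has -9.3 kcal/mol; 0.3 kcal/mol apart, inside the margin.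

How often such an estimate holds was counted on some computed cases of the class; for further cases it may hold less often.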